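Start with the groups you can read off this drawing: `C/[C:7](N)=[C:4](/O)[NH:1][CH:2]=O>>[H]/[N:1]=[C:4](/O)[C:7](C)(N)[CH:2]=O`. A carbon-carbon bond forms, a carbon-nitrogen bond breaks, a carbon-nitrogen single bond becomes a double bond and a carbon-carbon double bond becomes a single bond: this step and the other members of its class, steps that start from one molecule, taken from two public data sets and computed anew, share this pattern of bonds. The class takes in which changing bonds share an atom and leaves out all else in a structure; in size the members go up to 10 non-hydrogen atoms.

What is the reactant? It is one open-chain molecule, and its carbon-carbon double bond is C4-C7. C7 carries a methyl group and an amino group. C4 carries a hydroxyl group and is joined to N1. And what does N1 carry? It has one hydrogen and a formyl group, whose carbon is C2, with a hydrogen of its own and a doubly bonded oxygen. You now have the four reacting atoms: N1, C2, C4 and C7.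

Which bonds have to change? Trace the formyl carbon. In the reactant, C2 is bonded to N1; in the product, it is bonded to C7. C7-C2 forms and N1-C2 breaks. N1-C4 rises to a double bond, and C4-C7 drops to a single bond. Where are these atoms at the saddle point? There, N1, C2, C7 and C4 form a ring of four atoms.

What is new in the product? C7 now bears the formyl group as its fourth non-hydrogen neighbour, and N1 bears only its hydrogen and its double bond to C4.

Measured from the minimum at the reactant end of the path, the two barriers share one level, B3LYP-D3(BJ)/def2-SVP in the gas phase, which also gave geometries and harmonic frequencies; in this class one molecule passes through the saddle point. The zero-point energy is the vibrational energy left at absolute zero; the saddle point's share less the starting point's is added to the electronic barrier. This step's barrier goes from 58.9 kcal/mol in electronic energy to 57.4 kcal/mol with zero-point energy: by -1.5 kcal/mol. 194 steps of the class are counted: their median correction is -2.3 kcal/mol, and four of five run from -3.1 kcal/mol to -1.6 kcal/mol; this step's correction lies over that range. An estimate for a further step of the class: its electronic barrier with 2.3 kcal/mol taken off, give or take 0.8 kcal/mol; at least four counted steps in five bear that out. On this step the rule predicts 56.6 kcal/mol, the calculation finds 57.4 kcal/mol, 0.8 kcal/mol away, inside the margin; the margin is the greater distance from the median to an end of the range, so a step past the end nearer the median may still fall inside it.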